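`C/[CH:7]=[CH:2]/[C+](Cl)[CH:5]=[CH2:3]`

What happens to the bonds when this open cation closes to a ring, and how firm is the number for its barrier?

The bonds in question are C3-C7, C3-C5 and C2-C7, and all three stand in the reaction as drawn: `C/[CH:7]=[CH:2]/[C+](Cl)[CH:5]=[CH2:3]>>C[C@@H:7]1[CH2:3][CH+:5]C(Cl)=[CH:2]1`. As drawn, from left to right, this step is a 4 pi electrocyclic ring closure of a pentadienyl cation.

Take the reactant piece by piece. It is an open chain of six carbons carrying one positive charge. Five of these carbons form the stretch that reacts, and the sixth is a methyl group at one end of it. The formal positive charge is drawn on the middle carbon of the stretch, which has no label and also carries the chlorine. On one side of that carbon, C5 bears one hydrogen and is doubly bonded to C3, a methylene end with two hydrogens. On the other side, C2 is doubly bonded to C7. Each of these two atoms bears one hydrogen, and C7 also carries the methyl group. That double bond is drawn trans.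

The two ends of the stretch are C3 and C7, and they are the atoms that meet. One bond forms, C3-C7, and it closes the ring. C3-C5 drops to a single bond, and C2-C7 drops to a single bond. Chlorine stays on its carbon.

What is new in the product is a five-membered ring. C7 is now a ring carbon with a defined configuration as drawn, bearing the methyl group, one hydrogen and the new bond to C3. The positive charge is now drawn on C5, and the ring's double bond joins C2 to the chlorine-bearing carbon.

Gas phase, electronic energies, barriers from the reactant at its lowest located minimum; the geometries come from B3LYP-D3(BJ)/def2-SVP. The barrier of this step: 15.5 kcal/mol at M06-2X/def2-TZVP; 14.3 kcal/mol at ωB97M-V/def2-TZVP; the move, -1.2 kcal/mol. Among the 188 steps of its class computed alike the median move is -1.2 kcal/mol; between -1.7 kcal/mol and -0.8 kcal/mol lie eight of ten: this step lies inside that span. What to allow for on a next step of this class computed alike: 0.5 kcal/mol around the barrier at M06-2X/def2-TZVP with the class's median added, as in eight of ten or more of these steps. For this step too the sum came within the allowance: 14.3 kcal/mol, 0.0 kcal/mol from its barrier at ωB97M-V/def2-TZVP; with nothing added the two barriers lie 1.2 kcal/mol apart; this step is one of the 188 steps counted.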